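`CCC/[CH:6]=[CH:5]\[CH2:7][N:4]=[N+:3]=[N-:9]`

C7 is a methylene carbon that carries the azide group through N4 and is bonded to C5. C5 is joined by its double bond to C6, and C6 carries the propyl chain. C5 and C6 each hold one hydrogen. The azide runs from N4 over N3 to the terminal N9.

What becomes of this chain of atoms? The step as drawn is `CCC/[CH:6]=[CH:5]\[CH2:7][N:4]=[N+:3]=[N-:9]>>CCC[C@H:6]([CH:5]=[CH2:7])[N:9]=[N+:3]=[N-:4]`. N9-C6 forms and N4-C7 breaks. C5-C6 drops to a single bond and C7-C5 rises to a double bond. In the product the azide group stands on C6 through N9, beside the propyl chain, and C7 is the methylene end of the new double bond. The step drawn here, read from left to right, is a [3,3]-sigmatropic shift of an allylic azide (Winstein rearrangement).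

At which level was the path found? The saddle point and the minima on both sides were optimised at B3LYP-D3(BJ)/def2-SVP, and each other level named below is a single point on those geometries. Two questions are open. How high is the barrier at each level, and what energy lies between reactant and product? The level is B3LYP-D3(BJ)/def2-SVP in the gas phase, the energies are given in electronic energy and a barrier is counted from the reactant at its lowest located minimum, unless something else is named.

What happens to the barrier when the geometries stay and the level changes? Take first the level that keeps the functional of the geometry's own level and has another basis set: with B3LYP-D3(BJ)/def2-SVP as the reference, B3LYP-D3(BJ)/def2-TZVP//B3LYP-D3(BJ)/def2-SVP gives a barrier, counted from the reactant at its lowest located minimum, that is 2.2 kcal/mol lower, in electronic energy in the gas phase. A second functional comes with a basis set of its own: with B3LYP-D3(BJ)/def2-SVP as the reference, M06-2X/6-311+G(d,p)//B3LYP-D3(BJ)/def2-SVP gives a barrier, counted from the reactant at its lowest located minimum, that is 1.8 kcal/mol higher, in electronic energy in the gas phase. A third functional is paired with the basis set of the first single point: with B3LYP-D3(BJ)/def2-SVP as the reference, PBE0-D3(BJ)/def2-TZVP//B3LYP-D3(BJ)/def2-SVP moves the barrier, counted from the reactant at its lowest located minimum, by no more than 0.8 kcal/mol, in electronic energy in the gas phase: the two values count as about the same. A fourth functional is paired with the basis set of the second single point: with B3LYP-D3(BJ)/def2-SVP as the reference, ωB97X-D/6-311+G(d,p)//B3LYP-D3(BJ)/def2-SVP gives a barrier, counted from the reactant at its lowest located minimum, that is 3.4 kcal/mol higher, in electronic energy in the gas phase.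

With the shifts settled, what are the barriers themselves? With the saddle point and the minima on both sides kept as optimised at B3LYP-D3(BJ)/def2-SVP, the barrier in electronic energy above the reactant at its lowest located minimum in the gas phase comes to 25.0 kcal/mol at B3LYP-D3(BJ)/def2-SVP, 22.8 kcal/mol at B3LYP-D3(BJ)/def2-TZVP, 26.8 kcal/mol at M06-2X/6-311+G(d,p), 25.8 kcal/mol at PBE0-D3(BJ)/def2-TZVP and 28.4 kcal/mol at ωB97X-D/6-311+G(d,p).

One question remains: how do reactant and product stand in energy, level by level, in the same order? At the geometry's own level the calculation arrives at a 1.0 kcal/mol reaction energy at B3LYP-D3(BJ)/def2-SVP in the gas phase, in electronic energy, between the reactant and the product, each at its lowest located minimum. Next comes a 0.5 kcal/mol reaction energy at B3LYP-D3(BJ)/def2-TZVP//B3LYP-D3(BJ)/def2-SVP in the gas phase, in electronic energy, between the reactant and the product, each at its lowest located minimum. The second functional brings a -0.1 kcal/mol reaction energy at M06-2X/6-311+G(d,p)//B3LYP-D3(BJ)/def2-SVP in the gas phase, in electronic energy, between the reactant and the product, each at its lowest located minimum. The third brings a 0.8 kcal/mol reaction energy at PBE0-D3(BJ)/def2-TZVP//B3LYP-D3(BJ)/def2-SVP in the gas phase, in electronic energy, between the reactant and the product, each at its lowest located minimum. The fourth closes the row with a 0.4 kcal/mol reaction energy at ωB97X-D/6-311+G(d,p)//B3LYP-D3(BJ)/def2-SVP in the gas phase, in electronic energy, between the reactant and the product, each at its lowest located minimum.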